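Take nothing on trust and read the drawing first: `COC[C@@H:6]([C:5](C)=[O:8])[SiH:2](C)C>>COC/[CH:6]=[C:5](/C)[O:8][SiH:2](C)C`. On the left, C6 carries a hydrogen, a methoxymethyl group and the silyl group through Si2, and Si2 itself bears two methyl groups and a hydrogen. Next to C6 stands C5, which holds a methyl group and the carbonyl oxygen O8. On the right, Si2 sits on O8, while C6 keeps its methoxymethyl group and C5 keeps its methyl group. What must change, by the drawing alone? Si2-O8 forms and Si2-C6 breaks; C6-C5 rises to a double bond and C5-O8 drops to a single bond. As drawn, from left to right, this step is a 1,3-shift of a silyl group from carbon to oxygen.

What would one expect from these structures alone? The forecaster reasoned that Si2 would exchange one ligand for another during the reorganization of the pi system, with a single transition state and no intermediate. The forecaster argued that silicon would readily take a fifth partner. O8 should therefore begin bonding to Si2 with Si2-C6 still largely intact, and Si2-O8 should form ahead of the cleavage of Si2-C6. The forecaster reasoned that the step would release energy, since a silicon-oxygen bond would be much stronger than a silicon-carbon bond. With silicon reaching for oxygen as well, the transition state should sit near the middle of the path, with both partial bonds present. The forecaster reasoned that the closed arrangement of Si2, C6, C5 and O8 would cost energy, and that the carbonyl would give up part of its pi bonding. The barrier should come from these two costs.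

Now to the calculation. Barriers are counted from the minimum at the reactant end of the path; unless something else is named they are given in electronic energy, in the gas phase, at B3LYP-D3(BJ)/def2-SVP. By bond order is meant the Wiberg bond order in the IAO basis, by charge the IAO charge.

How far is O8 from Si2, and how strong is Si2-C6? At 3% of the stretch of the path in which the bonds change the electronic energy at B3LYP-D3(BJ)/def2-SVP in the gas phase is 13.4 kcal/mol above the minimum at the reactant end of the path, with Si2-O8 at 2.49 Å (bond order 0.08), Si2-C6 at 1.95 Å (0.77).

Where does the transition state lie? The transition state lies at 53% of the stretch of the path in which the bonds change. As to that position, the blind forecast that the transition state would be central holds: the two forming and breaking bonds have made 54% of their change in bond order at the transition state, on average: by that measure (under 40% early, over 60% late) it is central; where it lies on the way, in per cent of the stretch, is another measure.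

Do the two bonds at Si2 change together or one after the other? Si2-O8 reaches half of its change at 50% of the stretch of the path in which the bonds change, and Si2-C6 reaches half of its change at 50% of that stretch. The blind forecast that Si2-O8 would change before Si2-C6 along the path stays open: the calculation does not settle it.

How high is the saddle point? The calculation gives a 30.3 kcal/mol barrier in electronic energy above the minimum at the reactant end of the path at ωB97M-V/def2-TZVP//B3LYP-D3(BJ)/def2-SVP in the gas phase. Beside it stands a 33.6 kcal/mol barrier in electronic energy above the minimum at the reactant end of the path at B3LYP-D3(BJ)/def2-SVP in the gas phase. For the height, the blind forecast of 31.0 kcal/mol for the barrier in electronic energy above the minimum at the reactant end of the path at B3LYP-D3(BJ)/def2-SVP in the gas phase was 2.6 kcal/mol too low.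

How many stages does the path have? The blind forecast that the path would run in one stage holds: the path has a single stage.

And on the far side of the saddle point, what is left of Si2-C6, and how short is Si2-O8? At 74% of the stretch of the path in which the bonds change the electronic energy at B3LYP-D3(BJ)/def2-SVP in the gas phase is 26.5 kcal/mol above the minimum at the reactant end of the path, with Si2-O8 at 1.82 Å (bond order 0.62), Si2-C6 at 2.54 Å (0.13). At 74% of that stretch the path is not yet at its end: the energy there lies 34.7 kcal/mol above the minimum at the product end of the path. The step comes out with a reaction energy of -8.2 kcal/mol in electronic energy between the minima at the two ends of the path at B3LYP-D3(BJ)/def2-SVP in the gas phase.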